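A: The forecaster thought at once of a shift of a vinyl carbon from oxygen to the neighbouring nitrogen. The starting compound is `[H]/N=C(/C)[NH:5][O:7][CH:1]=C` and what comes out is `[H]/N=C(/C)[N@@H+:5]([O-:7])[CH:1]=C`. N5 and O7 are bonded to each other on both sides of the arrow. C1-O7 breaks, N5-C1 forms, and the reacting atoms make a ring of three.

B: What did the forecaster make of that ring?

A: The forecaster pictured C1 bridging both heteroatoms in a tight arrangement. It reasoned that oxygen would keep the electron pair of the breaking bond and that nitrogen would give its lone pair to the carbon. The product would then carry separated charges, which it expected to be poorly stabilized without a surrounding medium.

B: The amidine unit sits on N5. Did that count for anything?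

A: The forecaster argued that the amidine could not take up the positive charge, since the lone pair of N5 would be used up in the new bond. It thought that the pi system of the vinyl group might help a little in the bridged geometry. From the costly product and the tight ring it expected a hard climb.

B: And the geometry at the top?

A: The forecaster expected a saddle point that looks like the product. The breaking bond should be strongly stretched, and the forming bond should already be developed and the shorter of the two.

B: Then take the lengths one at a time. What of the forming bond?

A: The calculation gives N5-C1 measuring 1.58 Å at the transition state, beside N5-C1 measuring 1.47 Å at the product end of the path. On that distance, the blind forecast of 1.78 Å for N5-C1 at the transition state came out 0.20 Å too long.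

B: And the bond to oxygen?

A: It begins with C1-O7 measuring 1.37 Å at the reactant end of the path, and the calculation gives C1-O7 measuring 1.67 Å at the transition state. On that distance, the forecast of 1.92 Å for C1-O7 came out 0.25 Å too long.

B: How far have the two bonds come by then?

A: A convention comes with that question: by bond order is meant the Wiberg bond order in the IAO basis, by charge the IAO charge, at B3LYP-D3(BJ)/def2-SVP. The calculation finds that N5-C1 has made 71% of its change in bond order at the transition state, and that C1-O7 has made 55% of its change in bond order. For the pair, the two forming and breaking bonds have made 63% of their change in bond order on average. On the place of the saddle point along the path, the blind forecast that the transition state would be late holds: the transition state is late.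

B: Do the charges move along with it?

A: The calculation puts O7 with a charge of -0.24 e at the reactant end of the path and O7 with a charge of -0.45 e at the transition state. For nitrogen it gives N5 with a charge of -0.18 e at the reactant end of the path and N5 with a charge of 0.00 e at the transition state.

B: Now the energies. How are they counted?

A: Throughout, energies are given in electronic energy at ωB97M-V/def2-TZVP//B3LYP-D3(BJ)/def2-SVP in the gas phase, unless something else is named, and a barrier is counted from the minimum at the reactant end of the path. The two ends of the path are separated by a 25.3 kcal/mol reaction energy in electronic energy between the minima at the two ends of the path at ωB97M-V/def2-TZVP//B3LYP-D3(BJ)/def2-SVP in the gas phase.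

B: And the height of the saddle point?

A: The calculation gives a barrier of 56.1 kcal/mol in electronic energy above the minimum at the reactant end of the path at ωB97M-V/def2-TZVP//B3LYP-D3(BJ)/def2-SVP in the gas phase. On that height, the blind forecast of 42.0 kcal/mol for the barrier in electronic energy above the minimum at the reactant end of the path at ωB97M-V/def2-TZVP//B3LYP-D3(BJ)/def2-SVP in the gas phase came out 14.1 kcal/mol too low.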